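The bonds to be made and broken carry their atom labels in the reaction as drawn: `C=[C:9]1[O:2][C:4](=O)[C@@:7]1(C)C(F)(F)F>>C=[C:9]=[C:7](C)C(F)(F)F.O=[C:4]=[O:2]`. As drawn, from left to right, this step is a loss of carbon dioxide from a 4-alkylidene beta-lactone to an allene.

On the left stands one molecule, `C=[C:9]1[O:2][C:4](=O)[C@@:7]1(C)C(F)(F)F`, with a ring of four members, in which C9, O2, C4 and C7 follow one another. On the right stand two molecules: the allene `C=[C:9]=[C:7](C)C(F)(F)F`, which holds C9 and C7, and carbon dioxide `O=[C:4]=[O:2]`, which holds C4 and O2. C7-C4 breaks, and O2-C9 breaks in the same step; these two bonds are opposite edges of the ring. The drawing joins no pair of atoms on the product side that stood apart in the reactant. C7-C9, drawn as a single bond in the reactant, rises to a double bond in the allene. C4-O2, drawn as a single bond in the reactant, rises to a double bond in carbon dioxide. C9 is the inner carbon of the exocyclic methylene group in the reactant, and in the allene it is the central atom, with a double bond on each side. C7 bears a methyl group and a trifluoromethyl group and is drawn as a stereocentre in the reactant, whereas the allene is drawn with no stereocentre. C4 is the carbonyl carbon of the lactone, and its carbonyl oxygen becomes the partner of O2 in carbon dioxide.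

The class is one in which one molecule becomes two; energies, geometries and harmonic frequencies alike come from B3LYP-D3(BJ)/def2-SVP, gas phase; the two reaction energies told here are taken between the separate, relaxed molecules of the two sides, as the product side's energy less the reactant side's; free energies are for ideal gases at 298.15 K, each species at 1 atm. This step's reaction energy is -0.5 kcal/mol in electronic energy and -15.0 kcal/mol in free energy: a correction of -14.5 kcal/mol. By itself the entropy term is -12.6 kcal/mol: each of the two products has translation and rotation of its own, where the one reactant had a single share; the rest of the correction, -1.9 kcal/mol, is zero-point energy and thermal enthalpy. Over 8,144 computed steps of every class in which one molecule becomes two (up to 24 non-hydrogen atoms), the corrections centre on a median of -15.1 kcal/mol, with four in five between -17.1 kcal/mol and -13.3 kcal/mol; for a similar step of a class not counted here: take 15.1 kcal/mol off its electronic reaction energy; margin 2.0 kcal/mol. The margin is too narrow for some kinds of splitting, though, which take off about 18 kcal/mol. Within the class, over 60 counted steps, the correction has its median at -14.1 kcal/mol; -14.3 kcal/mol to -13.6 kcal/mol holds four of five; this step lies under that range. To estimate the reaction energy in free energy of a further step of this class, take 14.1 kcal/mol off its electronic reaction energy and allow 0.5 kcal/mol (how far that range reaches from its median); what the margin covers is the correction's spread, not the error of a reaction energy. This step by the coarser rule: -15.6 kcal/mol, against -15.0 kcal/mol from the calculation, a gap of 0.6 kcal/mol, inside that rule's margin of 2.0 kcal/mol. The class's rule, worked likewise: -0.5 kcal/mol less 14.1 kcal/mol gives -14.6 kcal/mol, 0.4 kcal/mol from the computed -15.0 kcal/mol, inside the class's margin of 0.5 kcal/mol; on this step the class's rule is the closer of the two; since the class's margin is the longer side of the class's range, a step beyond the end nearer the median can still lie inside that margin.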